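Which orientation of the alkyne `c1coc([C:7]#[CH:6])n1` on the nitrone `C=C/[CH:2]=[N+:4](/C)[O-:3]` has the lower barrier, and what do the two transition states look like?

Start with the groups on the reacting atoms. In the nitrone C2 carries a vinyl group and one hydrogen, and it stands double-bonded to N4. N4 bears the formal positive charge and a methyl group, and it is joined to O3, which bears the formal negative charge. C2 and O3 are thus the two ends of a three-atom unit. In the alkyne the triple bond joins C6 and C7. C6 carries one hydrogen, and C7 carries the oxazole ring through the ring carbon that lies between the ring oxygen and the ring nitrogen.

Each end of the nitrone can meet either end of the alkyne, and that makes a fork. One branch is the substituted carbon at oxygen path, `C=C/[CH:2]=[N+:4](/C)[O-:3].c1coc([C:7]#[CH:6])n1>>C=C[C@@H:2]1[N:4](C)[O:3][C:7](c2ncco2)=[CH:6]1`. Along it C2-C6 forms and O3-C7 forms, and the product is `C=C[C@H:2]1[CH:6]=[C:7](c2ncco2)[O:3][N:4]1C`. The other branch is the substituted carbon at carbon path. Along it C2-C7 forms and O3-C6 forms, and the product is `C=C[C@@H:2]1[C:7](c2ncco2)=[CH:6][O:3][N:4]1C`. On both branches C2-N4 drops to a single bond, C6-C7 drops to a double bond, and the new ring holds five atoms: C2, N4, O3 and the two alkyne carbons. The two products differ in the neighbour of the carbon that bears the oxazole ring: O3 on the one branch, C2 on the other.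

The forecaster reasoned that C2 would be the more encumbered end of the nitrone. It reasoned that bonding C2 to C7 would push the vinyl group and the oxazole ring toward one another. It argued that the transition structure would have to twist to relieve that contact. Bonding C2 to the bare C6 should leave the oxazole ring beside the small oxygen end. The forecaster thought that O3 would be the more nucleophilic end of the dipole and, probably mistakenly, that it would prefer C7, whereas the electron-withdrawing oxazole ring should make C6 the more electrophilic alkyne carbon. It judged that this supposed softer electronic preference for C7 would reinforce the argument from contact. The forecaster expected that the substituted carbon at oxygen path would have the lower barrier, and that the gap would come mainly from the avoided contact.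

Unless the sentence names something else, read every energy as electronic energy at ωB97M-V/def2-TZVP on geometries from B3LYP-D3(BJ)/def2-SVP in the gas phase and every barrier as measured from the separated molecules. The blind forecast that the substituted carbon at oxygen path would have the lower barrier does not hold: the barrier in electronic energy above the separated molecules at ωB97M-V/def2-TZVP//B3LYP-D3(BJ)/def2-SVP in the gas phase on the substituted carbon at carbon path, 8.7 kcal/mol, is lower than that on the substituted carbon at oxygen path, 13.3 kcal/mol. On the size of the gap, the blind forecast of 2.0 kcal/mol for the gap by which the substituted carbon at oxygen path would lie below the other, both barriers taken in electronic energy above the separated molecules at ωB97M-V/def2-TZVP//B3LYP-D3(BJ)/def2-SVP in the gas phase, came out 6.6 kcal/mol too large.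

Each transition state can now be followed through its two forming bonds. In both, the reacting atoms form a ring of five atoms. Bond orders are Wiberg bond orders in the IAO basis, at B3LYP-D3(BJ)/def2-SVP.

The optimised structure on the branch joining C2 to C6 has 2.10 Å for C2-C6 and 2.16 Å for O3-C7 at the transition state of the substituted carbon at oxygen path. In terms of bond order, C2-C6 has covered 39% of the way to its product bond order, while O3-C7 has covered 27% of the way to its product bond order.

The branch joining C2 to C7 has 2.26 Å for C2-C7 and 1.97 Å for O3-C6 at the transition state of the substituted carbon at carbon path. Measured the same way, C2-C7 has covered 29% of the way to its product bond order, while O3-C6 has covered 35% of the way to its product bond order.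

Placed on the reaction path, the transition state is early in both paths.

In the calculation, the substituted carbon at carbon path is favoured over the substituted carbon at oxygen path, of the paths computed. In numbers, the barrier in electronic energy above the separated molecules at ωB97M-V/def2-TZVP//B3LYP-D3(BJ)/def2-SVP in the gas phase of the substituted carbon at carbon path lies 4.6 kcal/mol below that of the substituted carbon at oxygen path.

Turning to the products, the reaction energy in electronic energy between the separate, relaxed molecules of the two sides at ωB97M-V/def2-TZVP//B3LYP-D3(BJ)/def2-SVP in the gas phase on the substituted carbon at carbon path, -52.2 kcal/mol, is lower than that on the substituted carbon at oxygen path, -47.5 kcal/mol.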